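The forecaster could see the structures, the bonds that change, the level, the medium and the question asked. It could see no number of the calculation. I start from the same place. I write the step out: `CC(=O)Oc1ccc(-[c:9]2[n:3][s:7][c:6](=O)[o:2]2)s1>>CC(=O)Oc1ccc([C:9]#[N+:3][S-:7])s1.O=[C:6]=[O:2]`.

As drawn, from left to right, this step is a loss of carbon dioxide from a 1,3,4-oxathiazol-2-one to a nitrile sulfide.

I read the drawing slowly. The reactant holds a five-membered ring. Its atoms, in order, are C9, N3, S7, C6 and O2. C6 also bears a carbonyl oxygen. C9 bears a thiophene ring, and that ring carries an acetate ester group. Two bonds break: C9-O2 and S7-C6. On the right, C9 and N3 stand in the nitrile sulfide, with S7 at its end. C6 and O2 leave in carbon dioxide. C9-N3 rises to a triple bond as drawn. C6-O2 rises to a double bond. That much is certain from the structures alone.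

Now the forecast. The forecaster reasoned that S7-C6 was the longer, weaker and more polarizable bond of the two. It expected S7-C6 to stretch much further than C9-O2 at the transition state. C9-O2 would keep partial bonding as O2 built its double bond to C6. The forecaster concluded that the transition state should be central. The forecaster judged that conjugation with the thiophene ring would ease the barrier a little. It guessed a figure for the barrier and a length for each breaking bond.

I turn to the calculation. The path runs in one stage. The saddle point has a single imaginary frequency of 414i cm-1. Of the stretching of the two breaking bonds in the imaginary mode, C9-O2 makes up 60%.

I take the oxygen end of the ring. The optimised structures have C9-O2 at 1.37 Å at the reactant end of the path and C9-O2 at 2.05 Å at the transition state. The forecast of 1.85 Å for C9-O2 came out 0.20 Å too short.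

Now the sulfur end. The same structures have S7-C6 at 1.79 Å at the reactant end of the path and S7-C6 at 2.18 Å at the transition state. The forecast of 2.45 Å for S7-C6 came out 0.27 Å too long.

Lengths are settled. I want bonding and charge now. By bond order is meant the Wiberg bond order in the IAO basis, by charge the IAO charge, at B3LYP-D3(BJ)/def2-SVP. The bond order of C9-O2 at the transition state, 0.27, is smaller than that of S7-C6, 0.54. Two bonds that stay in place show C9-N3 with a bond order of 2.19 at the transition state and C6-O2 with a bond order of 1.54.

I check the charges atom by atom. S7 carries 0.35 e on S7 at the reactant end of the path and 0.11 e on S7 at the transition state. For the carbon that leaves, the calculation has 0.37 e on C6 at the reactant end of the path and 0.51 e on C6 at the transition state.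

How far has each bond come? C9-O2 has covered 74% of the way to its product bond order. S7-C6 has covered 48% of the way to its product bond order. C9-O2 is further along than S7-C6 at the transition state. On average the two breaking bonds stand at 61% of their change in bond order at the transition state. The blind forecast that the transition state would be central does not hold: this is a late transition state.

Last comes the energy. The level is B3LYP-D3(BJ)/def2-TZVP//B3LYP-D3(BJ)/def2-SVP in the gas phase and the energies are given in electronic energy, unless something else is named; a barrier is counted from the reactant at its lowest located minimum. I take the two ends of the step to begin with. The step has a reaction energy in electronic energy between the separate, relaxed molecules of the two sides at B3LYP-D3(BJ)/def2-TZVP//B3LYP-D3(BJ)/def2-SVP in the gas phase that comes to 11.0 kcal/mol.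

I check the medium as well. Going from the gas phase to the SMD (solvation model based on density) continuum model of acetonitrile at B3LYP-D3(BJ)/def2-SVP, in electronic energy, lowers the barrier, counted from the reactant at its lowest located minimum, by 1.1 kcal/mol. Going from the gas phase to the SMD (solvation model based on density) continuum model of toluene at B3LYP-D3(BJ)/def2-SVP, in electronic energy, moves the barrier, counted from the reactant at its lowest located minimum, by 0.8 kcal/mol, which counts as about the same.

Now the climb itself, one method after another. On the geometries optimised at B3LYP-D3(BJ)/def2-SVP, the saddle point's and those of the minima on both sides, the barrier in electronic energy above the reactant at its lowest located minimum in the gas phase comes to 33.3 kcal/mol at B3LYP-D3(BJ)/def2-SVP, 39.5 kcal/mol at PBE0-D3(BJ)/def2-SVP, 40.4 kcal/mol at PBE0-D3(BJ)/def2-TZVP, 40.3 kcal/mol at ωB97X-D/def2-SVP and 32.8 kcal/mol at B3LYP-D3(BJ)/def2-TZVP. The blind forecast of 33.0 kcal/mol for the barrier in electronic energy above the reactant at its lowest located minimum at B3LYP-D3(BJ)/def2-TZVP//B3LYP-D3(BJ)/def2-SVP in the gas phase came out 0.2 kcal/mol too high, which counts as a hit. On the same geometries the more reliable ωB97M-V/def2-TZVP gives this step a barrier of 41.2 kcal/mol and a reaction energy of +21.9 kcal/mol.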